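I read the drawing: `N(C[CH:1]=[CH2:8])(C(C)=O)c1c([N+](=O)[O-])cc(c[c:6]1)/C=C\c1cc2no[n+]([O-])c2cc1>>C(=O)(C)N1C[C@H:1]([c:6]2cc(cc(c12)[N+]([O-])=O)/C=C\c1cc2no[n+](c2cc1)[O-])[CH2:8]`. C6 is the radical carbon of the benzene ring. Its ring neighbour carries the nitrogen, and that nitrogen bears an acetyl group and the allyl group. The nitro group sits on the other ring carbon next to that nitrogen-bearing carbon. The allyl group joins the nitrogen through a methylene, and C1 is the inner alkene carbon bonded to that methylene. C8 is the terminal alkene carbon. The change drawn is an attack of an aryl radical on an allyl group that closes a five-membered ring. What has to change? C1-C6 forms. C8-C1 turns into a single bond. The drawn product carries its radical on C8, and the new ring is fused to the benzene ring. I keep the open points as questions. How far apart are C1 and C6 at the transition state? How much has C8-C1 stretched there? The optimised structure has C1-C6 at 2.31 Å at the transition state and a C8-C1 distance of 1.34 Å at the saddle point. I set the reactant beside it, with C8-C1 measuring 1.32 Å at the start of the path. The product has a C1-C6 separation of 1.52 Å at the end of the path and a C8-C1 distance of 1.48 Å at the product end of the path. Now I turn to the energy. One note comes with it: energies are gas-phase free energy (low modes after Grimme, 298 K, 1 atm), counted from the minimum on the reactant side. Behind the coordinates and energies stands a neural network potential, OrbMol v2. How high is the climb to that saddle point? I find a barrier of 3.0 kcal/mol. Where does the step finish? The calculation finds a reaction energy of -34.0 kcal/mol from one end of the path to the other. The barrier is that of a single starting conformer. The potential imitates ωB97M-V with def2-TZVPD.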